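`Br[C:3]#[N+:7][O-:9].FC(F)(F)[N:1]=[CH2:8]>>FC(F)(F)[N:1]1[C:3](Br)=[N:7][O:9][CH2:8]1`

`[CH:3]#[N+:7][O-:9].FC(F)(F)[N:1]=[CH2:8]>>FC(F)(F)[N:1]1[CH:3]=[N:7][O:9][CH2:8]1`

The two reactions shown share their class: either one, taken from left to right as drawn, is a 1,3-dipolar cycloaddition of a nitrile oxide to an imine.

The single change between the two structures is the group on C3: the bromo member carries a bromine atom there, the hydrogen member a hydrogen atom. On the left-hand side of each reaction stand two separate molecules: the nitrile oxide, a chain of C3, N7 and O9, and the imine, whose N1 carries a trifluoromethyl group and whose C8 is a methylene end. Each right-hand side is one molecule, a five-membered ring running N1, C3, N7, O9, C8 and closing on N1. C3-N1 forms and O9-C8 forms. C3-N7, triple on the left, is a double bond on the right, and N1-C8 drops to a single bond. No pair of atoms loses its bond outright. The plus charge on N7 and the minus charge on O9 are gone from the right-hand side, which carries no formal charges. The group that differs sits directly on an atom whose bonds change, on both sides: on the left C3 is the end carbon of the nitrile oxide, joined to N7, and on the right it is a ring carbon joined to N1 and N7.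

One definition serves both members: right-hand side less left-hand side, taken between the separate, relaxed molecules of the two sides; lower means further towards the negative; at 1.0 kcal/mol or less apart, two reaction energies are too close to call; only the medium changes; the reaction energies stay electronic and at B3LYP-D3(BJ)/def2-SVP; in the solvent model no structure is relaxed again: reactants and products stand as optimised in the gas phase. The reaction energies in the gas phase are -42.3 kcal/mol (the bromo member) and -39.9 kcal/mol (the hydrogen member), so that the bromo member lies 2.4 kcal/mol lower. In a conductor-like polarizable continuum model of toluene the bromo member shows a reaction energy of -41.3 kcal/mol, the hydrogen member one of -38.9 kcal/mol: a difference of 2.4 kcal/mol, and the bromo member lies lower. The difference, the hydrogen member's reaction energy less the bromo member's, is what a formal exchange would cost or give: the hydrogen member's reaction forwards together with the bromo member's backwards. From the gas phase to the conductor-like model of toluene, +1.0 kcal/mol is the shift of the bromo member's reaction energy and +1.0 kcal/mol that of the hydrogen member's; the difference is +2.4 kcal/mol both times: unchanged to the tenth. The count for this class covers 79 pairs built from 66 reactions: this change of medium shifts a reaction energy by 0.4 kcal/mol and the difference within a pair by 0.4 kcal/mol, median sizes; in eight pairs out of ten the difference changes by at most 0.8 kcal/mol; a lower member is named in the gas phase in 66 pairs; in the conductor-like model of toluene that member stays lower in 65, gives way in none, and the call is too close in 1; that count includes this pair. For a pair of the class that was not counted, carry the difference in the gas phase over unchanged; eight times out of ten the difference in the conductor-like model of toluene lies within 0.8 kcal/mol of that; in 65 of the 66 ranked pairs the lower member stays the same; here the difference is no steadier than a single reaction energy, whose median shift is 0.4 kcal/mol against 0.4 kcal/mol; the counts compare one setting with the other and give no verdict on the continuum model. The rule holds exactly here: the difference is the same to the tenth at both settings; in the gas phase as in the conductor-like model of toluene, the lower reaction energy belongs to the bromo member.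

How often such an estimate holds was counted on some computed cases of the class; for further cases it may hold less often.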